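`Cl[C:1]1=[CH:3][CH:9]=[CH:4]C1.COC(=O)[C:8](F)=[CH2:5]`

Read from the drawn structures, the diene `Cl[C:1]1=[CH:3][CH:9]=[CH:4]C1` is a ring of five carbons with chlorine on C1, and its two diene ends are C1 and C4. The partner ends in the methylene carbon C5 and carries a methyl ester group on C8. C8 bears one other group, fluorine in `[CH2:5]=[C:8](F)C(=O)OC` and bromine in `[CH2:5]=[C:8](Br)C(=O)OC`. Two bonds form, C1-C8 and C4-C5. C3-C9 rises to a double bond, while C1-C3, C9-C4 and C8-C5 each drop to a single bond. The reacting atoms form a ring of six atoms at the transition state, on an endo path with the ester carbonyl group s-cis to the C8-C5 double bond in both members. The one change sits on an atom that gains a bond, and C1, the other atom of that bond, carries the chlorine.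

From these structures the forecaster reasoned that a halogen on C8 would pull electron density through the bonds and push some back through its lone pairs. Fluorine was expected to push back strongly and to blunt the activation by the ester group. The forecaster thought fluorine would also stiffen C8 against bending toward the diene. Bromine was expected to give the better electron acceptor and to let C8 bend toward the diene more readily. The forecaster judged that the contact between bromine on C8 and chlorine on C1 would trim this advantage without overturning it. It concluded that the bromo member would have the lower barrier.

Unless something else is named, an energy here is an electronic energy at ωB97M-V/def2-TZVP on geometries from B3LYP-D3(BJ)/def2-SVP in the gas phase, and a barrier is counted from the separated molecules. On the direction of the halogen's effect, the blind forecast that the bromo member would have the lower barrier holds: the barrier in electronic energy above the separated molecules at ωB97M-V/def2-TZVP//B3LYP-D3(BJ)/def2-SVP in the gas phase for the fluoro member, 14.5 kcal/mol, is higher than that for the bromo member, 12.0 kcal/mol. The blind forecast of 1.5 kcal/mol for the gap by which the bromo member would lie below the other, both barriers taken in electronic energy above the separated molecules at ωB97M-V/def2-TZVP//B3LYP-D3(BJ)/def2-SVP in the gas phase, came out 1.0 kcal/mol too small, which counts as a hit. In the calculation, the barrier in electronic energy above the separated molecules at ωB97M-V/def2-TZVP//B3LYP-D3(BJ)/def2-SVP in the gas phase of the bromo member lies 2.5 kcal/mol below that of the fluoro member. For comparison, the barrier in electronic energy above the separated molecules at B3LYP-D3(BJ)/def2-SVP in the gas phase for the fluoro member, 7.5 kcal/mol, is higher than that for the bromo member, 4.8 kcal/mol.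

Bond orders are Wiberg bond orders in the IAO basis and charges are IAO charges, at B3LYP-D3(BJ)/def2-SVP. The halogen stands on C8, and the bond to ask about next is C1-C8. C1-C8 at the transition state of the bromo member, 2.66 Å, is longer than that bond at the transition state of the fluoro member, 2.45 Å. The other new bond joins the methylene carbon C5 to C4. There, C4-C5 at the transition state of the bromo member, 2.00 Å, is shorter than that bond at the transition state of the fluoro member, 2.04 Å. Inside each member, at the transition state of the fluoro member, C1-C8 is less advanced than C4-C5, and at the transition state of the bromo member, C1-C8 is less advanced than C4-C5. The transition state is early in both members.

Next come the charges on the two alkene carbons. On the carbon that bears the halogen, the charge on C8 at the transition state of the bromo member, -0.16 e, is more negative than that at the transition state of the fluoro member, 0.20 e. On the methylene carbon, the charge on C5 at the transition state of the bromo member, -0.24 e, is more positive than that at the transition state of the fluoro member, -0.28 e. The two members are about the same in the charge on C1 and the charge on C4, all at the transition state. Where the step ends, the reaction energy in electronic energy between the separate, relaxed molecules of the two sides at ωB97M-V/def2-TZVP//B3LYP-D3(BJ)/def2-SVP in the gas phase for the fluoro member, -31.6 kcal/mol, and that for the bromo member, -31.3 kcal/mol, are about the same.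

Does the C1-C8 distance at the transition state go along with the barrier in this pair? In this pair the lower barrier in electronic energy above the separated molecules at ωB97M-V/def2-TZVP//B3LYP-D3(BJ)/def2-SVP in the gas phase goes with the longer C1-C8 distance at the transition state.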